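The forecaster reasoned from `CC(C)[C@@H:1]([CH:7]=[CH2:5])[O:9][C:8](C(Cl)(Cl)Cl)=[NH:4]>>CC(C)/[CH:1]=[CH:7]/[CH2:5][NH:4][C:8](C(Cl)(Cl)Cl)=[O:9]` that the trichloromethyl group should pull electron density from the imidate. As drawn, from left to right, this step is a [3,3]-sigmatropic rearrangement of an allylic imidate to an amide (the Overman type).

Six atoms take part, in the drawn order N4, C8, O9, C1, C7 and C5. The reactant has C8 double-bonded to N4 and single-bonded to O9, and C1 carries the isopropyl group and the vinyl group C7-C5. The product has C8 single-bonded to N4 and double-bonded to O9, with N4 joined to C5 and the isopropyl group on the alkene carbon C1. N4-C5 forms and O9-C1 breaks. C8-O9 rises to a double bond and N4-C8 drops to a single bond. C1-C7 rises to a double bond and C7-C5 drops to a single bond.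

What would the pull of the trichloromethyl group do to the barrier? The forecaster reasoned that it would make O9 a better leaving atom and that it would build some positive charge at C1. The isopropyl group on C1 should stabilise that charge. The forecaster judged that this electron-poor imidate would lower the barrier of an uncatalysed shift somewhat.

And where on the path would the transition state stand? The forecaster reasoned that the step should be strongly exothermic because an amide carbon-nitrogen bond and a carbonyl would replace an imidate carbon-nitrogen double bond and an alkyl-oxygen bond. The forecaster concluded that a strong release of heat joined to a climb of this kind would leave the transition state central. N4-C5 and O9-C1 would both be long at that point, and the forecaster guessed a length for each.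

Does a saddle point connect the two ends? The calculation locates a transition state with a single imaginary frequency of 349i cm-1, and the path runs in one stage. Its ring of six atoms is a chair: they lie roughly as in the chair form of cyclohexane, not as in its boat form.

How high does the climb go? Energies are given in electronic energy at PBE0-D3(BJ)/def2-TZVP//B3LYP-D3(BJ)/def2-SVP in the gas phase and a barrier is counted from the reactant at its lowest located minimum, unless something else is named. For this step the calculation arrives at a barrier of 30.6 kcal/mol at PBE0-D3(BJ)/def2-TZVP//B3LYP-D3(BJ)/def2-SVP in the gas phase, in electronic energy, above the reactant at its lowest located minimum. The blind forecast of 28.0 kcal/mol for the barrier in electronic energy above the reactant at its lowest located minimum at PBE0-D3(BJ)/def2-TZVP//B3LYP-D3(BJ)/def2-SVP in the gas phase proved 2.6 kcal/mol too low.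

How long are the two changing bonds at the saddle point? The breaking bond starts out as O9-C1 measuring 1.45 Å at the reactant end of the path. Along the path it then reaches O9-C1 measuring 2.00 Å at the transition state. The forecast of 2.08 Å for O9-C1 proved 0.08 Å too long, which counts as a hit. The forming bond ends up as N4-C5 measuring 1.45 Å at the product end of the path. On the way it has N4-C5 measuring 2.25 Å at the transition state. The forecast of 2.20 Å for N4-C5 proved 0.05 Å too short, which counts as a hit.

One question is left, the position of the transition state on the path. By bond order is meant the Wiberg bond order in the IAO basis, by charge the IAO charge, at B3LYP-D3(BJ)/def2-SVP. The forming and breaking bonds show N4-C5 with a bond order of 0.27 at the transition state and O9-C1 with a bond order of 0.35. The imidate side of the ring has C8-O9 with a bond order of 1.38 and N4-C8 with a bond order of 1.59. The allyl side has C1-C7 with a bond order of 1.36 and C7-C5 with a bond order of 1.56. N4-C5 stands at 27% of its change in bond order, and O9-C1 stands at 60% of its change in bond order. On average the two forming and breaking bonds stand at 44% of their change in bond order. The blind forecast that the transition state would be central holds: the transition state is central.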